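Student: Which atoms join when these two molecules meet, and what do the groups around them look like?

Tutor: Start with the drawing and the groups that sit on the reacting atoms: `C[N-:1][N+:8]#[C:6]C(F)(F)F.COC(=O)[CH:7]=[CH2:2]>>COC(=O)[C@H:7]1[N:1](C)[N:8]=[C:6](C(F)(F)F)[CH2:2]1`.

The step drawn here, read from left to right, is a 1,3-dipolar cycloaddition of a nitrile imine to an alkene.

On the left, the nitrile imine is an open chain. N1 carries a methyl group and the formal negative charge. N8 carries the formal positive charge and is joined by a triple bond to C6, and C6 bears a trifluoromethyl group. The alkene has its double bond between C7 and C2. C7 bears one hydrogen and a methyl ester group, and C2 is a methylene end.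

On the right stands one neutral molecule with a five-membered ring of C7, N1, N8, C6 and C2. Two bonds are new. C6-C2 forms, joining the carbon with the trifluoromethyl group to the methylene end. N1-C7 forms, joining the methylated nitrogen to the carbon with the ester group. No link between two atoms is gone. C2-C7 drops to a single bond. C6-N8 is a double bond in the ring, where the open chain has a triple bond. C7 is a stereocentre as drawn, with its hydrogen, its ester group, N1 and C2 around it.

The geometries come from B3LYP-D3(BJ)/def2-SVP and stay the same at both levels; the comparison is of electronic energies in the gas phase; by reaction energy is meant the difference between the separate, relaxed molecules of the two sides.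

This step's reaction energy reads -61.3 kcal/mol at B3LYP/def2-SVP and -68.5 kcal/mol at B3LYP-D3(BJ)/def2-SVP: a shift of -7.2 kcal/mol.

For this class (323 counted steps), the shift has its median at -7.1 kcal/mol; -9.2 kcal/mol to -5.6 kcal/mol holds eight of ten; among those counted, this step lies inside that span.

With a further step of this class in hand, the class's rule gives its reaction energy at B3LYP-D3(BJ)/def2-SVP as the one at B3LYP/def2-SVP less 7.1 kcal/mol, give or take 2.1 kcal/mol (how far the span above reaches from its median); it is the shift's spread that the margin measures: how near either level comes to the true value is another matter.

On this step: -61.3 kcal/mol less 7.1 kcal/mol gives -68.4 kcal/mol, against -68.5 kcal/mol at B3LYP-D3(BJ)/def2-SVP; the difference, 0.1 kcal/mol, is inside the margin.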